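`[CH:5]#[N+:4][NH-:1].C[C:8]#[C:3]c1ccc(F)cc1`

Before any energy, I look at what sits on the atoms that have to react. One partner is a short chain of three atoms: C5 carries a hydrogen and is triple-bonded to N4, N4 bears the formal plus charge, and N1 carries a hydrogen and the formal minus charge. The other partner is an alkyne with a methyl group on C8 and a fluorine-bearing aryl ring on C3.

The reaction as drawn is `[CH:5]#[N+:4][NH-:1].C[C:8]#[C:3]c1ccc(F)cc1>>C[c:8]1[nH:1][n:4][cH:5][c:3]1-c1ccc(F)cc1`. Two bonds form, C5-C3 and N1-C8. The methyl group stays on C8, now bonded to N1, and the aryl ring stays on C3, now bonded to C5.

As drawn, from left to right, this step is a 1,3-dipolar cycloaddition of a nitrile imine to an alkyne.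

The saddle point, where the reacting atoms form a ring of five atoms, and the minima on both sides were optimised at B3LYP-D3(BJ)/def2-SVP. Every other level here is a single point on those geometries. Anyone planning this ring closure from a quoted barrier has some plain questions. How high is the barrier at each level? How far does each value stand from the one at the level of the geometries? And what does each level give for the reaction energy?

The setting, unless another is named: electronic energy, B3LYP-D3(BJ)/def2-SVP, the gas phase, with a barrier measured from the separated molecules. For this step, the starting value is a barrier of 8.7 kcal/mol above the separated molecules, in electronic energy at B3LYP-D3(BJ)/def2-SVP in the gas phase. The first single point gives a barrier of 13.3 kcal/mol above the separated molecules, in electronic energy at B3LYP/6-31G(d)//B3LYP-D3(BJ)/def2-SVP in the gas phase. The next one comes out with a barrier of 9.9 kcal/mol above the separated molecules, in electronic energy at PBE0-D3(BJ)/def2-TZVP//B3LYP-D3(BJ)/def2-SVP in the gas phase. After that stands a barrier of 11.3 kcal/mol above the separated molecules, in electronic energy at ωB97M-V/def2-TZVP//B3LYP-D3(BJ)/def2-SVP in the gas phase. The last two levels share one functional name and differ in basis set. The first of this pair has a barrier of 11.4 kcal/mol above the separated molecules, in electronic energy at ωB97X-D/def2-SVP//B3LYP-D3(BJ)/def2-SVP in the gas phase, and the second has a barrier of 13.6 kcal/mol above the separated molecules, in electronic energy at ωB97X-D/def2-TZVP//B3LYP-D3(BJ)/def2-SVP in the gas phase.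

Now the product side, `Cc1[nH]ncc1-c1ccc(F)cc1`. The level of the geometries puts the step at a reaction energy of -106.4 kcal/mol between the separate, relaxed molecules of the two sides, in electronic energy at B3LYP-D3(BJ)/def2-SVP in the gas phase. The first single point has a reaction energy of -100.2 kcal/mol between the separate, relaxed molecules of the two sides, in electronic energy at B3LYP/6-31G(d)//B3LYP-D3(BJ)/def2-SVP in the gas phase. Next comes a reaction energy of -110.7 kcal/mol between the separate, relaxed molecules of the two sides, in electronic energy at PBE0-D3(BJ)/def2-TZVP//B3LYP-D3(BJ)/def2-SVP in the gas phase. The following level has a reaction energy of -108.7 kcal/mol between the separate, relaxed molecules of the two sides, in electronic energy at ωB97M-V/def2-TZVP//B3LYP-D3(BJ)/def2-SVP in the gas phase. The pair with the shared name gives a reaction energy of -115.5 kcal/mol between the separate, relaxed molecules of the two sides, in electronic energy at ωB97X-D/def2-SVP//B3LYP-D3(BJ)/def2-SVP in the gas phase and then a reaction energy of -107.7 kcal/mol between the separate, relaxed molecules of the two sides, in electronic energy at ωB97X-D/def2-TZVP//B3LYP-D3(BJ)/def2-SVP in the gas phase.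

That leaves the barrier at each single point set against the barrier at the level of the geometries, in the order used so far. From B3LYP-D3(BJ)/def2-SVP to B3LYP/6-31G(d)//B3LYP-D3(BJ)/def2-SVP the barrier, counted from the separated molecules, rises by 4.6 kcal/mol; both barriers are in electronic energy in the gas phase. Next, from B3LYP-D3(BJ)/def2-SVP to PBE0-D3(BJ)/def2-TZVP//B3LYP-D3(BJ)/def2-SVP the barrier, counted from the separated molecules, rises by 1.2 kcal/mol; both barriers are in electronic energy in the gas phase. For the level after that, from B3LYP-D3(BJ)/def2-SVP to ωB97M-V/def2-TZVP//B3LYP-D3(BJ)/def2-SVP the barrier, counted from the separated molecules, rises by 2.6 kcal/mol; both barriers are in electronic energy in the gas phase. Then comes the pair with the shared name: from B3LYP-D3(BJ)/def2-SVP to ωB97X-D/def2-SVP//B3LYP-D3(BJ)/def2-SVP the barrier, counted from the separated molecules, rises by 2.7 kcal/mol; both barriers are in electronic energy in the gas phase. Finally, from B3LYP-D3(BJ)/def2-SVP to ωB97X-D/def2-TZVP//B3LYP-D3(BJ)/def2-SVP the barrier, counted from the separated molecules, rises by 4.9 kcal/mol; both barriers are in electronic energy in the gas phase.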